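Which barrier does each of the four paths from `C=C/C=C\C` and `O=Cc1ccccc1Cl` show, and how do the paths compare at their transition states?

Begin with the structures. In the diene `C/[CH:9]=[CH:4]\[CH:7]=[CH2:3]`, a methyl group sits on the terminus C9, which is joined to C4, and the other terminus, C3, is a methylene end. In the aldehyde `Clc1ccccc1[CH:1]=[O:6]`, the carbonyl carbon C1 is double-bonded to O6 and carries a benzene ring, with chlorine on the ring carbon next to the point of attachment.

The two diene termini can pair with C1 and O6 in two ways. The ortho paths form C9-C1 and C3-O6, as drawn in `C/[CH:9]=[CH:4]\[CH:7]=[CH2:3].Clc1ccccc1[CH:1]=[O:6]>>C[C@@H:9]1[CH:4]=[CH:7][CH2:3][O:6][C@H:1]1c1ccccc1Cl`. The meta paths form C3-C1 and C9-O6, as drawn in `C/[CH:9]=[CH:4]\[CH:7]=[CH2:3].Clc1ccccc1[CH:1]=[O:6]>>C[C@H:9]1[CH:4]=[CH:7][CH2:3][C@@H:1](c2ccccc2Cl)[O:6]1`. Each pairing has an endo path and an exo path: endo ortho and exo ortho, exo meta and endo meta. In each of the four, C1-O6 drops to a single bond, C9-C4 and C7-C3 drop to single bonds, and C4-C7 rises to a double bond. The reacting atoms form a ring of six atoms at the transition state.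

From the structures one would expect the methyl group to decide the regiochemistry. The forecaster reasoned that the methyl group on C9 would enlarge the orbital coefficient at C3, and that C3 would prefer C1 as the carbonyl atom with the larger coefficient. The forecaster argued that C9 would meet a bare oxygen on the meta paths and would have to approach the aryl-bearing C1 on the ortho paths. Both ortho paths should lie above both meta paths. The forecaster judged that the endo arrangement of the aryl ring would cost more than it gained. The exo path should have the lower barrier in each pair.

Unless something else is named, barriers are counted from the separated molecules and given in electronic energy, in the gas phase, at ωB97M-V/def2-TZVP//B3LYP-D3(BJ)/def2-SVP. Now the four barriers as computed. The blind forecast that the barriers would rise in the order the exo meta path, the endo meta path, the exo ortho path and the endo ortho path does not hold: in rising order of the barrier in electronic energy above the separated molecules at ωB97M-V/def2-TZVP//B3LYP-D3(BJ)/def2-SVP in the gas phase: the endo meta path, 25.8 kcal/mol; the endo ortho path, 27.0 kcal/mol; the exo meta path, 28.5 kcal/mol, and the exo ortho path, 29.3 kcal/mol, about the same.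

Next come the saddle points. Bond orders are Wiberg bond orders in the IAO basis, at B3LYP-D3(BJ)/def2-SVP. The transition state is central in all four paths.

In the calculation, the ortho pair opens with C9-C1 at 2.10 Å and C3-O6 at 1.94 Å at the transition state of the endo ortho path, along with a synchronicity of 0.99 at the transition state of the endo ortho path. At the transition state of the endo ortho path, C9-C1 and C3-O6 are about equally far along, and the two forming bonds have made 45% of their change in bond order on average at the transition state of the endo ortho path. The exo counterpart has C9-C1 at 2.14 Å and C3-O6 at 1.94 Å at the transition state of the exo ortho path, along with a synchronicity of 0.99 at the transition state of the exo ortho path. C3-O6 and C9-C1 are about equally far along at the transition state of the exo ortho path, and the two forming bonds have made 44% of their change in bond order on average at the transition state of the exo ortho path.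

The meta pair presents C3-C1 at 2.12 Å and C9-O6 at 2.00 Å at the transition state of the exo meta path, joined by a synchronicity of 0.93 at the transition state of the exo meta path. The two forming bonds have made 41% of their change in bond order on average at the transition state of the exo meta path. Beside it stands C3-C1 at 2.11 Å and C9-O6 at 1.99 Å at the transition state of the endo meta path, joined by a synchronicity of 0.95 at the transition state of the endo meta path. The two forming bonds have made 42% of their change in bond order on average at the transition state of the endo meta path.

Now the two endo paths side by side. The endo meta path is favoured over the endo ortho path, of the paths computed, and the barrier in electronic energy above the separated molecules at ωB97M-V/def2-TZVP//B3LYP-D3(BJ)/def2-SVP in the gas phase of the endo meta path lies 1.2 kcal/mol below that of the endo ortho path. The two exo paths enter the same comparison: the barrier in electronic energy above the separated molecules at ωB97M-V/def2-TZVP//B3LYP-D3(BJ)/def2-SVP in the gas phase of the endo meta path lies 2.7 kcal/mol below that of the exo meta path, and the barrier in electronic energy above the separated molecules at ωB97M-V/def2-TZVP//B3LYP-D3(BJ)/def2-SVP in the gas phase of the endo meta path lies 3.5 kcal/mol below that of the exo ortho path.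

Now the reaction energies. In rising order of the reaction energy in electronic energy between the separate, relaxed molecules of the two sides at ωB97M-V/def2-TZVP//B3LYP-D3(BJ)/def2-SVP in the gas phase: the exo meta path, -29.1 kcal/mol, and the endo meta path, -28.1 kcal/mol, about the same; the exo ortho path, -26.5 kcal/mol, and the endo ortho path, -26.0 kcal/mol, about the same. Does the reaction energy go along with the barrier here?

Among the four paths, in two of the three pairs that differ in both, the lower barrier in electronic energy above the separated molecules at ωB97M-V/def2-TZVP//B3LYP-D3(BJ)/def2-SVP in the gas phase goes with the lower reaction energy between the separate, relaxed molecules of the two sides, in the other one with the higher: the two do not go one way together; in two further pairs the barrier differs though the reaction energy does not.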